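`N#Cc1cccc([CH:7]=[O+:4][BH3-:6])c1`

The carbon atom C7 bears one hydrogen atom and a benzene ring, and the same ring holds a cyano group in the meta position relative to C7. The oxygen atom O4 stands on C7 and carries the boron atom B6, and B6 bears three hydrogen atoms, of which H6 is the one that moves. No alkyl group, no halogen and no further oxygen or nitrogen atom sits on B6, O4 or C7. The cyano group is the only substituent on the ring, and the ring carbon that bears C7 and the ring carbon that bears the cyano group have one ring carbon between them. The reaction as drawn is `N#Cc1cccc([CH:7]=[O+:4][BH3-:6])c1>>N#Cc1cccc([CH2:7][O:4][BH2:6])c1`. Without labels, the reactant is `[BH3-][O+]=Cc1cccc(C#N)c1` and the product is `BOCc1cccc(C#N)c1`. The step drawn here, read from left to right, is a hydride shift from boron to carbon in the Lewis adduct of a borane and a carbonyl compound.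

The reactant is the adduct in which a borane unit is held on the carbonyl oxygen of an aromatic aldehyde. Its drawing places a formal negative charge on B6 and a formal positive charge on O4, and it joins C7 and O4 by a double bond. B6 and C7 are both bonded to O4 and share no bond with one another. H6 therefore passes between two atoms that are each neighbours of O4. It starts on B6 and ends on C7: the new bond H6-C7 forms, and B6-H6 breaks in the same step. C7-O4 drops to a single bond. B6-O4 is drawn as a single line on both sides of the arrow. One bond thus forms and one breaks, while O4 stays bonded to both C7 and B6 throughout. In the product, C7 carries the former H6, its original hydrogen atom, the benzene ring and O4. O4 stands between C7 and B6, and B6 keeps its two remaining hydrogen atoms. The drawing of the product holds no formal charge on any atom. The benzene ring and the cyano group appear in the same form on both sides of the arrow, and none of their bonds stands among those that change.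

A bond's progress is the share made of its change in Wiberg bond order from end to end of the path; the energies, electronic, in the gas phase, at B3LYP-D3(BJ)/def2-SVP, count from the minimum at the reactant end of the path. The barrier comes to 15.3 kcal/mol, the reaction energy to -33.9 kcal/mol. The saddle point in numbers: H6-C7 2.03 Å (bond order 0.08) and B6-H6 1.25 Å (bond order 0.84). There the two forming and breaking bonds have come 11% of their way on the mean; in its class, 180 steps computed alike, the median is 11% and eight of ten lie between 4% and 14%: this step lies inside that span. Of these steps the half with a reaction energy of -37.6 kcal/mol or under has its saddle points at a median of 12%, the other half at 9%: 3 points apart, the more downhill half the further along, but step by step the tie is weak (a correlation of -0.23 between reaction energy and progress; short of -0.50): in this class the two halves do not part clearly; this step is of the less downhill half. Three classes computed alike, in the order of their median reaction energies, each with that median and with the median of how far the bonds have come at its saddle points: this step's own class, 180 steps: -37.6 kcal/mol, 11%; 44 steps of the kind an uncatalysed four-centre hydrosilylation of an imine: -28.9 kcal/mol, 46%; 509 steps of the kind a Cope rearrangement: -2.0 kcal/mol, 49%. In this step's class the bonds have come within 7 points of the class's median in eight of ten or more of the steps: so much to allow for on a next step of the class.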